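`O=[S@@:8](C1OCCO1)[O:7][CH2:4][CH:5]=[CH2:1]`

Which number should I call the barrier of this step, when several seem to be on offer?

Start with the ring of five reacting atoms, C1, C5, C4, O7 and S8, in the step `O=[S@@:8](C1OCCO1)[O:7][CH2:4][CH:5]=[CH2:1]>>O=[S@:8](C1OCCO1)([CH2:1][CH:5]=[CH2:4])=[O:7]`. Read the two sides slowly. On the left, S8 is bonded to O7, O7 to the methylene carbon C4, and C4 to C5, which carries the double bond to the end carbon C1. On the right, S8 is bonded to C1, and O7 is attached to S8 alone. So C1-S8 is a new bond and C4-O7 breaks. C5-C4 rises to a double bond, C1-C5 drops to a single bond, and O7-S8 rises to a double bond. The second oxygen on S8 and the ring with two oxygens stay as drawn on both sides.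

The step drawn here, read from left to right, is a [2,3] rearrangement of an allyl sulfinate to an allyl sulfone.

One saddle point can carry several numbers, all correct, so let us ask the questions in turn. How high is it? Does the height change with the kind of energy? And where does the count begin?

A convention comes first: read every energy as electronic energy at ωB97M-V/def2-TZVP on geometries from B3LYP-D3(BJ)/def2-SVP in the gas phase unless the sentence names something else, and every barrier as measured from the reactant at its lowest located minimum. The calculation assigns the step a barrier of 36.2 kcal/mol above the reactant at its lowest located minimum, in electronic energy at ωB97M-V/def2-TZVP//B3LYP-D3(BJ)/def2-SVP in the gas phase.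

Now walk from one kind of energy to the next. Zero-point energy comes in with a barrier of 34.9 kcal/mol above the reactant at its lowest located minimum, in electronic energy with zero-point energy at ωB97M-V/def2-TZVP//B3LYP-D3(BJ)/def2-SVP in the gas phase. The next stop is a barrier of 34.7 kcal/mol above the reactant at its lowest located minimum, in enthalpy at ωB97M-V/def2-TZVP//B3LYP-D3(BJ)/def2-SVP in the gas phase.

The next quantity is the height that enters the rate constant of a step, the difference between the transition state and the reactant. For this step the computed value is a barrier of 35.0 kcal/mol above the reactant at its lowest located minimum, in free energy (harmonic, 1 atm) at ωB97M-V/def2-TZVP//B3LYP-D3(BJ)/def2-SVP in the gas phase. The treatment of the low modes comes next, with a barrier of 35.1 kcal/mol above the reactant at its lowest located minimum, in free energy (low modes after Grimme, 1 atm) at ωB97M-V/def2-TZVP//B3LYP-D3(BJ)/def2-SVP in the gas phase. The standard state is the remaining setting, and the harmonic treatment carries a barrier of 35.0 kcal/mol above the reactant at its lowest located minimum, in free energy (harmonic, 1 M) at ωB97M-V/def2-TZVP//B3LYP-D3(BJ)/def2-SVP in the gas phase. The other treatment of the low modes carries a barrier of 35.1 kcal/mol above the reactant at its lowest located minimum, in free energy (low modes after Grimme, 1 M) at ωB97M-V/def2-TZVP//B3LYP-D3(BJ)/def2-SVP in the gas phase. Seen as a shift, at B3LYP-D3(BJ)/def2-SVP in the gas phase, free energy (low modes after Grimme, 1 M) in place of electronic energy lowers the barrier, counted from the reactant at its lowest located minimum, by 1.1 kcal/mol.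

Now the starting point. One molecule stands on the left, so there are no separated partners to count from. Everything so far began at the reactant's lowest minimum. The path itself begins at a minimum of its own, and from that start the step shows a barrier of 34.7 kcal/mol above the minimum at the reactant end of the path, in electronic energy at ωB97M-V/def2-TZVP//B3LYP-D3(BJ)/def2-SVP in the gas phase.

Where does the step lead?

The step has a reaction energy between the minima at the two ends of the path, in electronic energy at B3LYP-D3(BJ)/def2-SVP in the gas phase that comes to 1.9 kcal/mol.

The step also has a reaction energy between the minima at the two ends of the path, in electronic energy at ωB97M-V/def2-TZVP//B3LYP-D3(BJ)/def2-SVP in the gas phase that comes to -11.4 kcal/mol.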